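Bonds to make and break in `C=[C:5](/[N:8]=[N:6]/C)[C:4](N)=O>>C=[C:5]=[N:8][N:6](C)[C:4](N)=O`: C4-N6 has to form and C4-C5 has to break. The steps of its class are taken from two public data sets and computed anew: those in which the same pattern of bonds between the same elements forms, breaks and changes in order.

Start with the reactant. `C=[C:5](/[N:8]=[N:6]/C)[C:4](N)=O` is one small open-chain molecule with no formal charges. Its centre is C5, which has three neighbours: a terminal methylene carbon through a carbon-carbon double bond, the azo nitrogen N8 through a single bond, and the amide carbon C4, also through a single bond. N8 is double-bonded to N6, drawn trans, and bears no other group. N6 carries a methyl group. C4 is a primary amide carbon, with a carbonyl oxygen and an amino group beside its bond to C5. The methylene group, the methyl group, the amino group and the carbonyl oxygen stand outside the list of changing bonds, and each stays on its atom.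

The change centres on C4, which trades its partner: C5 goes and N6 comes in, and N6 sits two bonds along the chain from C5. C4-C5 breaks and C4-N6 forms in the same step. C5-N8 rises to a double bond, and N8-N6 drops to a single bond. At the saddle point the reacting atoms C4, C5, N8 and N6 form a ring of four atoms.

In `C=[C:5]=[N:8][N:6](C)[C:4](N)=O`, C5 is the middle atom of two cumulated double bonds, one to the methylene carbon and one to N8. N6 bears N8, the methyl group and C4, and C4 now bears two nitrogens and the carbonyl oxygen.

The geometries come from B3LYP-D3(BJ)/def2-SVP; the barriers, electronic energies in the gas phase, count from the minimum at the reactant end of the path. At M06-2X/def2-TZVP this step's barrier is 64.1 kcal/mol, at ωB97M-V/def2-TZVP 63.8 kcal/mol: a move by -0.3 kcal/mol. Of its class 30 steps are computed alike: for them that move has a median of -0.2 kcal/mol, and eight of ten lie between -0.7 kcal/mol and +0.5 kcal/mol: this step lies inside that span. A small median move, -0.2 kcal/mol: what counts on a next step of this class computed alike is the allowance, 0.7 kcal/mol around the barrier at M06-2X/def2-TZVP with the median added: it held in eight of ten or more of these steps. For this step the sum is 63.9 kcal/mol and the barrier at ωB97M-V/def2-TZVP 63.8 kcal/mol: 0.1 kcal/mol apart, within the allowance; without the median added the miss is 0.3 kcal/mol; this step is itself among the 30 steps counted.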